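In `C/[CH:9]=[S+:7]/[O-:4].O=C(c1ccco1)[CH:1]=[CH2:2]>>C[C@@H:9]1[S:7][O:4][CH2:2][C@H:1]1C(=O)c1ccco1` two bonds have to be made, C9-C1 and O4-C2, while C9-S7 and C1-C2, both drawn double, each drop to a single bond. The step drawn here, read from left to right, is a 1,3-dipolar cycloaddition of a sulfine (a thiocarbonyl oxide) to an alkene. This sulfine has two forms, and this step starts from the one with the larger group on carbon across from the oxygen; its barrier and reaction energy count from that form alone. The sulfine `C/[CH:9]=[S+:7]/[O-:4]` supplies three atoms in a row: C9, which carries a methyl group and one hydrogen; S7, with the formal positive charge; and O4, with the formal negative charge, singly bonded to S7. The alkene `[CH2:2]=[CH:1]C(=O)c1ccco1` supplies C2, a methylene end, and C1, which carries one hydrogen and a ketone carbonyl group; the other side of that carbonyl carbon is a furan ring, attached through the carbon next to the ring oxygen. The product `C[C@@H:9]1[S:7][O:4][CH2:2][C@H:1]1C(=O)c1ccco1` is a neutral ring of five atoms, in the order C9, S7, O4, C2, C1, with the methyl group on C9 and the furyl ketone on C1, and both of these carbons are stereocentres as drawn. The transition state is exo, with the ketone carbonyl group s-trans to the C1-C2 double bond. The structures are the gas-phase ones throughout, and a solvent model is laid on them in single-point calculations; each barrier stands above the separated molecules; barriers are told in electronic energy, at B3LYP-D3(BJ)/def2-SVP. For this step a barrier of 5.5 kcal/mol in the gas phase stands beside one of 8.5 kcal/mol in a conductor-like polarizable continuum model of acetonitrile: a change of +3.0 kcal/mol. Taking the 492 counted steps of the class together, the shifts centre on a median of +2.5 kcal/mol, with eight of ten inside +1.2 kcal/mol to +3.6 kcal/mol; this step, itself counted, lies within that span. With a further step of the class in view, its barrier in the gas phase plus 2.5 kcal/mol stands for the one in the conductor-like model of acetonitrile; the margin that goes with the estimate is 1.3 kcal/mol, the span's greatest distance from the median; the margin is as wide as the shift scatters in the class and says nothing of a model's accuracy; with 1.3 kcal/mol of margin on 2.5 kcal/mol, eight cases of ten share the sign of the shift, while its size runs from +1.2 kcal/mol to +3.6 kcal/mol. Carried out on this step, the rule gives 5.5 kcal/mol plus 2.5 kcal/mol, that is 8.0 kcal/mol, beside 8.5 kcal/mol computed in the conductor-like model of acetonitrile; the two lie 0.5 kcal/mol apart, inside the margin; with nothing added the gap would be 3.0 kcal/mol. Oxidised sulfur needs a larger basis than def2-SVP. With the geometries unchanged, a better level, ωB97M-V/def2-TZVP, gives this step a gas-phase barrier of 16.9 kcal/mol.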